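`OC/N=[N:2]\C=[CH2:5]`

A: The ring in which the bonds change at the saddle point has four atoms: N2, the carbon next to it, C5 and H5. The starting structure is `[CH2:5]=C/[N:2]=N\CO`, a vinyl group on one nitrogen of a nitrogen-nitrogen double bond, a hydroxymethyl group on the other nitrogen.

B: And what moves?

A: H5 alone. C5-H5 breaks and N2-H5 forms. In the product `[H]/[C-:5]=C/[NH+:2]=N\CO` the formal charges are drawn apart, plus on N2 and minus on C5.

B: A hydrogen carried across one intervening carbon, then, with two charges drawn where there were none. How high is the barrier, and from where is it counted?

A: The convention comes before any number: barriers are counted from the minimum at the reactant end of the path; unless something else is named they are given in electronic energy, in the gas phase, at B3LYP-D3(BJ)/def2-SVP. The saddle point and the minima on both sides were optimised there; every other level is a single point on those geometries.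

B: Then start with the geometry's own level.

A: For this hydrogen shift the calculation finds a barrier in electronic energy above the minimum at the reactant end of the path at B3LYP-D3(BJ)/def2-SVP in the gas phase that comes to 57.9 kcal/mol. The product end lies at a reaction energy in electronic energy between the minima at the two ends of the path at B3LYP-D3(BJ)/def2-SVP in the gas phase that comes to 49.1 kcal/mol.

B: What does the dispersion term contribute to that?

A: With the term left out, the same structures give a barrier in electronic energy above the minimum at the reactant end of the path at B3LYP/def2-SVP//B3LYP-D3(BJ)/def2-SVP in the gas phase that comes to 57.9 kcal/mol. Put as a shift, at B3LYP-D3(BJ)/def2-SVP, in electronic energy, the D3(BJ) dispersion term moves the barrier, counted from the minimum at the reactant end of the path, by 0.1 kcal/mol, which counts as about the same.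

B: Now the levels with the other basis set. What comes of the step there?

A: One level is named after the other. The single points yield a barrier in electronic energy above the minimum at the reactant end of the path at M06-2X/def2-TZVP//B3LYP-D3(BJ)/def2-SVP in the gas phase that comes to 62.5 kcal/mol. Against the geometry's own level, in electronic energy in the gas phase, the change from B3LYP-D3(BJ)/def2-SVP to M06-2X/def2-TZVP//B3LYP-D3(BJ)/def2-SVP raises the barrier, counted from the minimum at the reactant end of the path, by 4.5 kcal/mol. The step as a whole has a reaction energy in electronic energy between the minima at the two ends of the path at M06-2X/def2-TZVP//B3LYP-D3(BJ)/def2-SVP in the gas phase that comes to 52.7 kcal/mol.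

B: And the remaining level?

A: Its single points return a barrier in electronic energy above the minimum at the reactant end of the path at ωB97M-V/def2-TZVP//B3LYP-D3(BJ)/def2-SVP in the gas phase that comes to 61.9 kcal/mol. Beside it stands a reaction energy in electronic energy between the minima at the two ends of the path at ωB97M-V/def2-TZVP//B3LYP-D3(BJ)/def2-SVP in the gas phase that comes to 52.2 kcal/mol.

B: And its shift?

A: Here, in electronic energy in the gas phase, the change from B3LYP-D3(BJ)/def2-SVP to ωB97M-V/def2-TZVP//B3LYP-D3(BJ)/def2-SVP raises the barrier, counted from the minimum at the reactant end of the path, by 4.0 kcal/mol.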